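`[CH:1]#[N+:9][CH2-:7].FC[C:3]#[CH:6]>>FC[C:3]1=[CH:6][CH:1]=[N:9][CH2:7]1`

`COc1ccc([C:1]#[N+:9][CH2-:7])cc1.FC[C:3]#[CH:6]>>COc1ccc([C:1]2=[N:9][CH2:7][C:3](CF)=[CH:6]2)cc1`

The two reactions shown share their class: either one, taken from left to right as drawn, is a 1,3-dipolar cycloaddition of a nitrile ylide to an alkyne.

In both the hydrogen member and the 4-methoxyphenyl member, the left-hand side holds the same alkyne, with C3 triply bonded to C6 and a fluoromethyl group on C3. Its partner on that side is a nitrile ylide, a chain of the three atoms C1, N9 and C7, in which C1 is triply bonded to N9, N9 carries a formal positive charge and C7, a methylene end, carries a formal negative charge. The right-hand side of each reaction is a single molecule with a five-membered ring of C1, C6, C3, C7 and N9, and it carries no formal charges. The right-hand side has two bonds that the left-hand side lacks: C1-C6 and C7-C3. No link between two atoms is gone in either reaction. C6-C3 is a double bond in the ring, and the carbon-nitrogen link between C1 and N9, triple in the ylide, is a double bond there as well. The one group that is changed stands on C1: a hydrogen atom in the hydrogen member, a 4-methoxyphenyl group in the 4-methoxyphenyl member. On the left it is bonded directly to C1, an atom whose bonds change, at the end of the ylide opposite C7. On the right it is bonded to the same atom, which links N9 and C6 in the ring. Within that group, the methoxy oxygen stands on the benzene ring carbon opposite the point of attachment, further off from the changing bonds.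

Reactants and products keep the structures optimised at B3LYP-D3(BJ)/def2-SVP, where their harmonic frequencies are computed as well; right-hand side less left-hand side, taken between the separate, relaxed molecules of the two sides: that is either member's reaction energy; the four reaction energies are computed at B3LYP-D3(BJ)/def2-SVP for the gas phase; which member has the lower, that is the more negative, reaction energy is said only for differences above 1.0 kcal/mol; zero-point correction means adding, for each molecule, the energy that its harmonic vibrations keep at absolute zero.

In electronic energy, -95.0 kcal/mol is computed as the reaction energy of the hydrogen member, -95.4 kcal/mol as that of the 4-methoxyphenyl member; with a difference of 0.4 kcal/mol no lower member is named.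

The reaction energies in the zero-point-corrected energy are -88.5 kcal/mol (the hydrogen member) and -89.8 kcal/mol (the 4-methoxyphenyl member), so that the 4-methoxyphenyl member lies 1.3 kcal/mol lower.

The 4-methoxyphenyl member's reaction energy less the hydrogen member's equals the energy of an exchange on paper, in which the 4-methoxyphenyl member's reaction runs forwards and the hydrogen member's backwards.

On going from electronic energy to the zero-point-corrected energy the reaction energy of the hydrogen member shifts by +6.5 kcal/mol, the one of the 4-methoxyphenyl member by +5.6 kcal/mol; the difference between the two changes by 0.9 kcal/mol, from -0.4 kcal/mol to -1.3 kcal/mol.

Within the class (175 counted pairs from 187 reactions), the median sizes are 5.7 kcal/mol for the shift of a reaction energy and 0.1 kcal/mol for the change of a difference; in eight pairs out of ten the change stays at 0.7 kcal/mol or less; of 99 pairs with a lower member in electronic energy, that member is still the lower in the zero-point-corrected energy in 93, the other one in none, and the call is too close in 6; this pair was itself counted.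

For one more pair from the class, take the difference in the zero-point-corrected energy to be its value in electronic energy: within 0.7 kcal/mol of that value eight times out of ten; in 93 of the 99 ranked pairs the lower member stays the same; for a single reaction energy the median shift is 5.7 kcal/mol, two times the difference's 0.1 kcal/mol or more; agreement between the two settings is counted; the accuracy of the harmonic treatment is a separate matter.

This pair: a change of 0.9 kcal/mol in the difference, outside the 0.7 kcal/mol that covers eight pairs in ten; the call is too close in electronic energy; in the zero-point-corrected energy the lower reaction energy belongs to the 4-methoxyphenyl member.

How often such an estimate holds was counted on some computed cases of the class; for further cases it may hold less often.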